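Question: for the ring closure `CC[C:4](C)=[N+:7]=[N-:3].O=[N+]([O-])[CH:8]=[CH2:6]>>CC[C@:4]1(C)[N:7]=[N:3][C@H:8]([N+](=O)[O-])[CH2:6]1`, how high is the barrier, how long are the two new bonds at the transition state, and where on the path does that transition state lie?

On seeing the structures, the forecaster thought of a cycloaddition in which a dipole and an alkene would close the ring in a single event. The forecaster reasoned that the two alkyl groups on C4 should push electron density onto that carbon. It reasoned that the nitro group should strip density from the unsubstituted alkene carbon C6. The contact of C4 with C6 was therefore expected to be the leading one. The forecaster judged the terminal nitrogen N3 to be a weak nucleophile, so the contact of N3 with the nitro-bearing C8 was expected to trail and to remain long. The forecaster argued that the frontier-orbital gap between the two molecules should be small, so that the barrier should be low for a reaction of this class. Some added cost was expected from the full substitution at C4, but the forecaster thought that the polar pairing would outweigh it. With such a barrier and one bond scarcely started, the transition state was expected to look like the starting molecules and thus to be early.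

Now the structures as drawn. One molecule has a diazo group on a carbon that also carries a methyl and an ethyl group; the other is an alkene with a nitro group on one carbon and a methylene end. For naming, partner A is `CC[C:4](C)=[N+:7]=[N-:3]`, which bears N3, C4 and N7, and partner B is `[CH2:6]=[CH:8][N+](=O)[O-]`, which bears C6 and C8. Two bonds form, C4-C6 and N3-C8, and the product is a ring of five atoms that contains a nitrogen-nitrogen double bond. The double bond C6-C8 drops to a single bond, and so does the double bond C4-N7.

The geometry comes next. At the carbon-carbon contact the optimised saddle point has a C4-C6 distance of 2.16 Å at the transition state, and the forecast of 2.20 Å for C4-C6 is 0.04 Å longer than the calculated value and counts as a hit. The nitrogen-carbon contact shows an N3-C8 distance of 2.47 Å. The forecast of 2.70 Å for N3-C8 is 0.23 Å longer than the calculated value.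

The vibration that carries the system over the saddle point appears as a single imaginary frequency of 339i cm-1, and of the stretching of the two forming bonds in the imaginary mode, C4-C6 makes up 66%.

The orbital energies of the two molecules can be set side by side: the gap from the HOMO of partner A to the LUMO of partner B at B3LYP-D3(BJ)/def2-SVP, 2.7 eV, is smaller than the gap from the HOMO of partner B to the LUMO of partner A at B3LYP-D3(BJ)/def2-SVP, 7.2 eV. For what follows, charges are IAO charges and bond orders are Wiberg bond orders in the IAO basis, at B3LYP-D3(BJ)/def2-SVP. In terms of charge, partner A has given up 0.24 e of charge at the transition state.

For the height of the saddle point a convention is needed: energies are given in electronic energy at ωB97M-V/def2-TZVP//B3LYP-D3(BJ)/def2-SVP in the gas phase, unless something else is named, and a barrier is counted from the separated molecules. The geometry level by itself yields a barrier of -1.8 kcal/mol in electronic energy above the separated molecules at B3LYP-D3(BJ)/def2-SVP in the gas phase. The single-point energy on that geometry yields a barrier of 1.9 kcal/mol in electronic energy above the separated molecules at ωB97M-V/def2-TZVP//B3LYP-D3(BJ)/def2-SVP in the gas phase. On this quantity, the blind forecast of 8.0 kcal/mol for the barrier in electronic energy above the separated molecules at ωB97M-V/def2-TZVP//B3LYP-D3(BJ)/def2-SVP in the gas phase lies 6.1 kcal/mol over the calculated value.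

The ring closure ends with a reaction energy of -43.0 kcal/mol in electronic energy between the separate, relaxed molecules of the two sides at ωB97M-V/def2-TZVP//B3LYP-D3(BJ)/def2-SVP in the gas phase.

What remains is the place of the saddle point on the path, which the bond orders speak to. In the calculation C4-C6 has made 36% of its change in bond order at the transition state, and N3-C8 has made 18% of its change in bond order. For the pair, the two forming bonds have made 27% of their change in bond order on average. As to position, the blind forecast that the transition state would be early holds: this is an early transition state.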